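`CC(C)/[CH:5]=[N+:3]1/CCC(=O)[N-:8]1.C[CH:4]=[O:6]`

Student: How far does the barrier of this step differ from one level of theory to the next?

Tutor: Two bonds have to be made, C5-C4 and N8-O6, in the step `CC(C)/[CH:5]=[N+:3]1/CCC(=O)[N-:8]1.C[CH:4]=[O:6]>>CC(C)[C@H:5]1[N:3]2CCC(=O)[N:8]2[O:6][C@@H:4]1C`. No bond is drawn as breaking outright. C5-N3 drops to a single bond, and C4-O6 drops to a single bond. In the product, C5, C4, O6, N8 and N3 stand in a five-membered ring. The step drawn here, read from left to right, is a 1,3-dipolar cycloaddition of an azomethine imine to a carbonyl group. This way round is one of two ways in which these two partners could add; calculation alone does not settle which way such partners take in an experiment.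

The saddle point, the endo one, and the minima on both sides were optimised at B3LYP-D3(BJ)/def2-SVP, and every other level here is a single point on those geometries. That leaves two questions. What does going to each other level do to the barrier? And how high is the barrier at each of them?

The setting, unless another is named: electronic energy, B3LYP-D3(BJ)/def2-SVP, the gas phase, with a barrier measured from the separated molecules.

Take the dispersion term on its own to begin with: at B3LYP-D3(BJ)/def2-SVP, in electronic energy, the D3(BJ) dispersion term lowers the barrier, counted from the separated molecules, by 8.4 kcal/mol. Another basis set comes next: in electronic energy in the gas phase, the change from B3LYP-D3(BJ)/def2-SVP to B3LYP-D3(BJ)/6-31G(d)//B3LYP-D3(BJ)/def2-SVP lowers the barrier, counted from the separated molecules, by 1.6 kcal/mol. Then a second functional enters, with that same basis set: in electronic energy in the gas phase, the change from B3LYP-D3(BJ)/def2-SVP to M06-2X/6-31G(d)//B3LYP-D3(BJ)/def2-SVP moves the barrier, counted from the separated molecules, by 0.7 kcal/mol: the two values count as about the same. The same functional with a third basis set is the next case: in electronic energy in the gas phase, the change from B3LYP-D3(BJ)/def2-SVP to M06-2X/def2-TZVP//B3LYP-D3(BJ)/def2-SVP raises the barrier, counted from the separated molecules, by 6.6 kcal/mol. The last level brings a third functional: in electronic energy in the gas phase, the change from B3LYP-D3(BJ)/def2-SVP to PBE0-D3(BJ)/def2-SVP//B3LYP-D3(BJ)/def2-SVP lowers the barrier, counted from the separated molecules, by 2.5 kcal/mol.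

And the barriers themselves, in that same order? With the saddle point and the minima on both sides kept as optimised at B3LYP-D3(BJ)/def2-SVP, the barrier in electronic energy above the separated molecules in the gas phase comes to 22.0 kcal/mol at B3LYP-D3(BJ)/def2-SVP, 30.4 kcal/mol at B3LYP/def2-SVP, 20.4 kcal/mol at B3LYP-D3(BJ)/6-31G(d), 22.7 kcal/mol at M06-2X/6-31G(d), 28.6 kcal/mol at M06-2X/def2-TZVP and 19.5 kcal/mol at PBE0-D3(BJ)/def2-SVP.

Now the reaction energies, again level by level. The calculation has a 13.8 kcal/mol reaction energy at B3LYP-D3(BJ)/def2-SVP in the gas phase, in electronic energy, between the separate, relaxed molecules of the two sides, and beside it a 22.4 kcal/mol reaction energy at B3LYP/def2-SVP//B3LYP-D3(BJ)/def2-SVP in the gas phase, in electronic energy, between the separate, relaxed molecules of the two sides. Next stand a 13.4 kcal/mol reaction energy at B3LYP-D3(BJ)/6-31G(d)//B3LYP-D3(BJ)/def2-SVP in the gas phase, in electronic energy, between the separate, relaxed molecules of the two sides and a 6.2 kcal/mol reaction energy at M06-2X/6-31G(d)//B3LYP-D3(BJ)/def2-SVP in the gas phase, in electronic energy, between the separate, relaxed molecules of the two sides. The remaining two are a 12.9 kcal/mol reaction energy at M06-2X/def2-TZVP//B3LYP-D3(BJ)/def2-SVP in the gas phase, in electronic energy, between the separate, relaxed molecules of the two sides and a 6.7 kcal/mol reaction energy at PBE0-D3(BJ)/def2-SVP//B3LYP-D3(BJ)/def2-SVP in the gas phase, in electronic energy, between the separate, relaxed molecules of the two sides.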